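A: Take this amide: `O=C1[C@H](C)N(c2c[c:4](ccc2N1C)[C:1]([NH:3][c:6]1c(n(C)n[c:5]1C)C)=[O:7])C1CC1`

B: Begin at the cyclopropyl ring, which sits on a nitrogen of the six-membered lactam ring. That ring is fused to a benzene ring, and C4 of the benzene ring is bonded to the carbonyl carbon C1, which bears O7. From C1 the path reaches N3, which carries H3 and C6 of a methylated pyrazole, with C5 beside C6. The moving part is C1-N3.

A: The step is a turn around the carbon-nitrogen bond of an N-aryl amide.

B: What supplied the numbers?

A: The neural network potential OrbMol v2 yielded energies and structures.

B: The forecast came first, from a forecaster who saw the kind of step, the drawing and a short note on the start, and no number. It placed C6 on the oxygen side at the start and judged that the turn led to a less favoured form, lying above the start, with the pyrazole crowding the aryl group on C4. It pictured the saddle with the nitrogen lone pair out of conjugation with the carbonyl. It reasoned that the aryl ring on C1 competed for the carbonyl and weakened amide resonance, which lowered the barrier. Against that, it thought the methyl groups flanking C6 held the pyrazole almost perpendicular to the amide plane, so that the ring drew little of the lone pair away, while its electron-rich character made N3 a better donor. It also argued that the gas phase gave the polar start no preferential help, which kept the barrier moderate. Finally, it had N3 pyramidalising and C1-N3 stretching toward a single bond.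

A: What does the turn cost?

B: The measure is gas-phase electronic energy, from the starting minimum, except where stated. The calculation yields a barrier of 13.9 kcal/mol in electronic energy and a barrier of 14.7 kcal/mol in free energy (298 K, one atmosphere, low modes treated after Grimme).

A: The barrier belongs to one starting conformer. For the barrier in electronic energy the guess was 16.0 kcal/mol, 2.1 kcal/mol too high. The end minus the start is 0.0 kcal/mol in electronic energy, too little to call one the lower. The free energy of the step at 298 K comes to 0.9 kcal/mol.

B: Before the turn C6 stands on the side of O7, and after the turn H3 does. At the saddle point the torsion angle O7-C1-N3-H3 comes to 63°; it is about 165° before the turn and about 0° after the turn. The torsion angle O7-C1-N3-C6 reads -58° at the saddle point, against about 5° before the turn and about -155° after the turn. At the transition state both groups on N3 lean toward O7, one on each face of the carbonyl plane.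

A: C1-N3 moves from 1.37 Å through 1.45 Å at the saddle to 1.38 Å. The guess for the axis at the transition state, 1.44 Å, came out 0.01 Å too short. The sum of the three bond angles at N3 moves from 358° through about 330° in the transition structure to 355°. Only one of the two ways over the top was computed.

B: C1-C4 turns as well on the way. C1-C4 passes from 1.50 Å before the turn to 1.49 Å in the transition structure and to 1.50 Å after the turn. The tilt about C6-N3, counted from flat, is about 65° before the turn, about 85° in the transition structure and about 55° after the turn.

A: OrbMol v2 was fitted to ωB97M-V/def2-TZVPD.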